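`C[Si](C)(C)[N:1]=[N+:7]=[N-:9].COC[CH:2]=[CH2:3]>>COC[C@H:2]1[N:1]([Si](C)(C)C)[N:7]=[N:9][CH2:3]1`

`C[Si](C)(C)[N:1]=[N+:7]=[N-:9].CO[CH:2]=[CH2:3]>>CO[C@@H:2]1[N:1]([Si](C)(C)C)[N:7]=[N:9][CH2:3]1`

One class holds both reactions shown: taken from left to right as drawn, either one is a 1,3-dipolar cycloaddition of an azide to an alkene.

Both reactions start from the same azide: a trimethylsilyl group on N1, then the chain N1, N7, N9, with a formal plus charge on N7 and a formal minus charge on N9. In the methoxymethyl member and in the methoxy member alike, that azide stands on the left-hand side beside one alkene, with its double bond between C2 and C3 and with C3 as a bare methylene end. On the right-hand side of each stands a single molecule, a five-membered ring of N1, N7, N9, C3 and C2. Two new bonds close that ring: N1-C2 forms and N9-C3 forms. C2-C3 drops to a single bond, and N1-N7 drops to a single bond. The formal charges on N7 and N9 are gone from the drawing.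

The group that is changed sits on C2, an atom whose bonds change, on both sides of each reaction. In the methoxy member that group is bound to C2 through its oxygen. In the methoxymethyl member a methylene carbon stands between C2 and that oxygen, which puts the oxygen one atom further off. On the right-hand side C2 is the ring carbon bonded to N1 and C3.

Right-hand side less left-hand side, taken between the separate, relaxed molecules of the two sides: that is either member's reaction energy; the reaction energies compared are electronic ones, for the gas phase; lower means more negative or less positive, and a lower member is named only where the two differ by more than 1.0 kcal/mol; the four numbers rest on the structures optimised at B3LYP-D3(BJ)/def2-SVP.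

The methoxymethyl member has a reaction energy of -24.1 kcal/mol at M06-2X/def2-TZVP, the methoxy member one of -22.5 kcal/mol: the methoxymethyl member is lower in reaction energy by 1.6 kcal/mol.

For the reaction energy at ωB97M-V/def2-TZVP the calculation returns -27.4 kcal/mol for the methoxymethyl member and -25.8 kcal/mol for the methoxy member; the methoxymethyl member's reaction energy is the lower of the two, by 1.6 kcal/mol.

Subtracting the methoxymethyl member's reaction energy from the methoxy member's gives the energy of a formal exchange: the methoxy member's reaction forwards, the methoxymethyl member's backwards.

As the level changes, the methoxymethyl member's reaction energy shifts by -3.3 kcal/mol, the methoxy member's by -3.3 kcal/mol: the difference stays at +1.6 kcal/mol, the same to the tenth.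

From 758 reactions of this class 837 pairs were formed and counted: one reaction energy shifts by 3.3 kcal/mol and a pair's difference by 0.2 kcal/mol (median sizes); in eight pairs out of ten the difference changes by 0.4 kcal/mol at most; a lower member can be named at M06-2X/def2-TZVP in 538 pairs: at ωB97M-V/def2-TZVP the same member is lower in 514, the other in none, and the call is too close in 24; this pair is one of the pairs counted for the class.

For one more pair from the class, take the difference at ωB97M-V/def2-TZVP to be its value at M06-2X/def2-TZVP: within 0.4 kcal/mol of that value eight times out of ten; the lower member stays the lower in 514 of 538 pairs that can be ranked; one reaction energy alone shifts by 3.3 kcal/mol in the median, at least double the 0.2 kcal/mol of a difference; whether either level is right in itself, these counts do not say.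

In this pair the difference is the same to the tenth at both settings, within the rule's 0.4 kcal/mol; at M06-2X/def2-TZVP as at ωB97M-V/def2-TZVP, the lower reaction energy belongs to the methoxymethyl member.

How often such an estimate holds was counted on some computed cases of the class; for further cases it may hold less often.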